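`CS[CH:4]=[C:7]=O.CO[C:1](OC)=[CH2:5]`

The structures place a methylthio group and one hydrogen on C4, a doubly bonded oxygen on C7, two methoxy groups on C1 and two hydrogens on C5: `CS[CH:4]=[C:7]=O.CO[C:1](OC)=[CH2:5]>>CO[C:1]1(OC)[C:7](=O)[C@H:4](SC)[CH2:5]1`. As drawn, from left to right, this step is a [2+2] cycloaddition of a ketene with an alkene to a cyclobutanone. Two molecules stand on the left. The ketene is a three-atom chain of C4, C7 and oxygen, held by two adjacent double bonds, and the sulfur of its methylthio group is bonded directly to C4. The alkene is a two-carbon unit whose double bond joins C1, the carbon bearing both methoxy oxygens, to C5, a methylene end. One molecule stands on the right, the cyclobutanone. Two bonds form, both between the two molecules of the left side: C4-C5 is a new bond, and C7-C1 is a new bond. C4-C7 drops to a single bond, and C1-C5 drops to a single bond. The four-membered ring of the product consists of C1, C7, C4 and C5, with the carbonyl carbon C7 standing between the carbon with the two methoxy groups and the carbon with the methylthio group. C4 is a stereocentre, drawn in one configuration. A reaction energy is the difference between the separate, relaxed molecules of the two sides; one set of geometries, optimised at B3LYP-D3(BJ)/def2-SVP, serves both levels; electronic energies in the gas phase are used throughout. This step's reaction energy is -15.4 kcal/mol at B3LYP/def2-SVP and -22.7 kcal/mol at B3LYP-D3(BJ)/def2-SVP: the reaction energy shifts by -7.3 kcal/mol. In this class, with 85 steps counted, the shift has its median at -6.2 kcal/mol; -7.5 kcal/mol to -5.0 kcal/mol holds eight of ten; this step, one of those counted, lies inside that span. For a further step in this class, the class's rule gives its reaction energy at B3LYP-D3(BJ)/def2-SVP as the one at B3LYP/def2-SVP less 6.2 kcal/mol, give or take 1.3 kcal/mol, as far as that span reaches from the median; the margin is on the shift between the two levels alone, not on how accurate either level is. For this step the rule yields -15.4 kcal/mol less 6.2 kcal/mol, that is -21.6 kcal/mol, against -22.7 kcal/mol at B3LYP-D3(BJ)/def2-SVP, 1.1 kcal/mol away, inside the margin.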